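On seeing `CCc1c([S@@:7]([CH2:3][CH:8]=[CH2:6])=[O:1])nc2nc(-c3noc(C)n3)cn2c1C>>c1(-c2noc(n2)C)nc2nc([S:7][O:1][CH2:6][CH:8]=[CH2:3])c(CC)c(C)n2c1`, the forecaster thought of a weak bond to sulfur. This is a [2,3]-sigmatropic shift of an allyl sulfoxide. In the reactant S7 is bonded to O1, to C3 of the allyl group and to a carbon of a fused bicyclic ring system. That ring system also carries an ethyl group, a methyl group and a methyl-substituted oxadiazole. C8 and C6 carry the double bond of the reactant. In the product O1 is bonded to S7 and to C6, and C8 and C3 carry the double bond. C6-O1 forms and C3-S7 breaks. C8-C3 turns into a double bond, and both C6-C8 and S7-O1 drop to single bonds.

The forecaster judged the sulfur-oxygen bond to be strongly polarised, so O1 should be a good internal nucleophile. It pictured O1 attacking C6 with C3-S7 breaking in one cyclic transition state. The fused ring system should be electron-poor, and the oxadiazole should deplete it further. That ring system should stabilise S7 as the sulfur gains electron density and becomes divalent. The forecaster expected a slight drop in the barrier from this effect. The reactant should lose some charge separation at the transition state, so the barrier should not be inflated in the gas phase. From these arguments the forecaster inferred one value for the barrier. For the geometry the forecaster expected a clear stretch of C3-S7 at the saddle point. It expected C6-O1 to be long there compared with a finished bond.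

A neural network potential named OrbMol v2 gave the structures and energies. Throughout, numbers mean gas-phase electronic energy, counted from the minimum on the reactant side.

For the bond that breaks, the optimised structures place C3-S7 at 1.84 Å at the path's start and C3-S7 at 2.37 Å in the transition state. The forecast of 2.40 Å for C3-S7 ended up 0.03 Å too long. The bond that forms has a C6-O1 length of 1.45 Å at the product end and C6-O1 at 2.05 Å in the transition state. The forecast of 2.10 Å for C6-O1 came out 0.05 Å too long.

Wiberg bond orders stem from GFN2-xTB. The two bonds drawn as forming and breaking show a C6-O1 bond order of 0.31 at the saddle point and a C3-S7 bond order of 0.38. The allyl carbons show a C8-C3 bond order of 1.47 and a C6-C8 bond order of 1.47. The link between sulfur and oxygen has an S7-O1 bond order of 1.65.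

Now the energies. This step has a reaction energy of -7.4 kcal/mol, between the two end minima. The climb to the saddle point comes out as a 19.7 kcal/mol barrier. The blind guess of 19.0 kcal/mol for the barrier was 0.7 kcal/mol too low. The path was traced from one initial conformer. The potential stands in for ωB97M-V with def2-TZVPD. To agree with DFT on similar steps, the energy of the saddle point was lowered by three tenths of a kcal/mol. The gas-phase reaction energy does not settle the direction: in solution an allylic sulfoxide is usually more stable than its sulfenate, though less so with an electron-poor ring on sulfur.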